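Take the step as drawn: `[RhH:5]<-1(<-[P](C2CCCCC2)(C2CCCCC2)C2CCCCC2)(<-[CH:4](=[CH2:1]1)[C@@]1([C@]2(C(C=C([C@H](C)CC)O2)=O)C(=O)OC1)C)(<-[C-:3]#[O+])<-[C-]#[O+]>>[Rh:5]([C@H:4]([C@@]1([C@@]2(OC([C@@H](CC)C)=CC2=O)C(OC1)=O)C)[CH3:1])(<-[C-:3]#[O+])(<-[C-]#[O+])<-[P](C1CCCCC1)(C1CCCCC1)C1CCCCC1`. Start at the far end, at the butyl group on the unsaturated five-membered ring that holds an oxygen and a ketone. That ring shares its spiro carbon with a five-membered lactone, and the neighbouring lactone carbon, which bears a methyl group, is bonded to C4. C4 and C1 form the alkene, and that alkene sits on Rh5. Energies and geometries were computed with OrbMol v2, a neural network potential. How do you read the bonds to the metal? An arrow in the drawing shows a ligand atom that lends electrons to the metal, and arrows from neighbouring carbons stand for one side-on hold. What else sits there? At the start Rh5 bears tricyclohexylphosphine and two carbon monoxide ligands. H5 is bonded to Rh5 as well. The step is an insertion of an alkene into a rhodium-hydrogen bond that gives the branched alkyl. In the drawing C1-H5 forms while Rh5-H5 and Rh5-C1 break. At the start the alkene lies across the line from Rh5 to H5, so its turn is part of the climb.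

A forecaster was given a note on the starting form, the drawing and the kind of step, and no number, and first pictured a crowded rhodium hydride whose alkene had to turn until C1 came into line with H5, giving up some of the electrons the metal pushed into it, a cost that counted in the barrier. The hydrogen was then thought to shift to the terminal carbon C1 while C4 stayed on the metal as a secondary alkyl, with the bulky spirolactone pushed toward the tricyclohexylphosphine as Rh5-C4 tightened. This branched sense looked the more hindered one, so the forecaster set the barrier above the one a simple terminal alkene needs. The carbon monoxide ligands left the metal electron-poor, which was taken to help the hydride move and to keep the saddle point compact. The hydrogen was pictured as shared, with Rh5-H5 stretched only slightly and C1-H5 still long. The product was seen as an alkyl, perhaps with a weak contact from the new methyl group to the metal. A strong carbon-hydrogen bond was gained, but the hold on the alkene and the hydride bond were lost and strain arrived at C4, so the forecaster settled on an end level with the start or slightly uphill.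

Now the calculation. Where does the hydrogen go? In the first minimum Rh5-H5 is 1.55 Å, at the saddle point 1.61 Å. At the transition state C1-H5 is 1.61 Å, in the second minimum 1.09 Å. The forecast of 1.63 Å for Rh5-H5 at the saddle lay 0.02 Å too long. The guess of 1.65 Å for C1-H5 at the saddle proved 0.04 Å too long. And the carbon that receives it? At the saddle point Rh5-C1 measures 2.23 Å. C4-C1 measures 1.43 Å in the transition state, against 1.40 Å in the first minimum and 1.53 Å in the second minimum. Rh5-C4 is 2.13 Å at the transition state. The angle Rh5-H5-C1 is 88° in the transition state. What about the energies? OrbMol v2 aims to copy ωB97M-V/def2-TZVPD, and a small network taught at that level on like steps corrected the electronic energies. The electronic energies contain no zero-point energy, while a hydrogen moves in this step. Values are gas-phase electronic energy, counted from the starting form. How tall is the climb? The path needs a 17.1 kcal/mol barrier. The path was followed from one initial conformer. Forms with the ligands rearranged were not computed. The guess for the barrier, 14.0 kcal/mol, was 3.1 kcal/mol too low. Where does the path end? Counted from the start, the final form is 1.9 kcal/mol lower. The path also carries a return barrier of 19.0 kcal/mol. The forecast of 2.0 kcal/mol for the end minus the start came out 3.9 kcal/mol too high.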